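The question is what the step `[H]/N=[CH:4]/[C:7](N)=[N:3]/[H]>>N=[C:4]=[C:7](N)[NH2:3]` does to its bonds, with N3-H4 to be made and C4-H4 to be broken. The class of this step gathers steps that start from one molecule, drawn from two public data sets and recomputed at one level, in each of which, as here, a hydrogen-nitrogen bond forms, a carbon-hydrogen bond breaks, a carbon-carbon single bond becomes a double bond and a carbon-nitrogen double bond becomes a single bond. The class takes in which changing bonds share an atom and leaves out all else in a structure; in size the members go up to 8 non-hydrogen atoms. The reactant is an open chain of two carbon atoms, C4 and C7, joined by a single bond. Its five non-hydrogen atoms are these two carbons and three nitrogens. C4 bears H4 and a double bond to an imine nitrogen that carries one hydrogen. C7 bears an amino group and a double bond to N3, and N3 carries one hydrogen of its own. C4 and N3 are both bonded to C7, so H4 starts and ends on neighbours of the same carbon. H4 is the one atom shared by the two bonds named in the question. C7-N3 drops to a single bond. New in the product is a ketenimine unit: C4 has lost its hydrogen and has two neighbours where the reactant gave it three, with a double bond to its imine nitrogen and a double bond to C7. N3 is now an amino nitrogen bearing the former H4 and its own hydrogen, and C7 bears two amino groups. The two barriers told here count from the minimum at the reactant end of the path; in this class one molecule passes through the saddle point; all at B3LYP-D3(BJ)/def2-SVP in the gas phase, the geometries and harmonic frequencies too. No vibration is ever at rest; what all of them keep at absolute zero is the zero-point energy, and its change enters the barrier. For this step the calculation gives 56.1 kcal/mol in electronic energy and 52.7 kcal/mol with zero-point energy: its correction is -3.4 kcal/mol. Four in five of 89 counted steps of the class show a correction from -4.6 kcal/mol to -3.7 kcal/mol, median -4.1 kcal/mol; this step's correction lies over that range. An estimate for a further step of the class: its electronic barrier with 4.1 kcal/mol taken off, give or take 0.5 kcal/mol; at least four counted steps in five bear that out. Here: 52.0 kcal/mol with the median correction, 52.7 kcal/mol by the calculation: 0.7 kcal/mol apart, outside the margin.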